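Let us begin with what we can read off the board. The first reaction is `N#CC/[CH:3]=[CH:5]\[CH2:9][O:2][CH:7]=[CH2:4]>>N#CC[C@@H:3]([CH2:4][CH:7]=[O:2])[CH:5]=[CH2:9]`, and the second is `O=[N+]([O-])c1ccc(/[CH:3]=[CH:5]\[CH2:9][O:2][CH:7]=[CH2:4])cc1>>O=[N+]([O-])c1ccc([C@@H:3]([CH2:4][CH:7]=[O:2])[CH:5]=[CH2:9])cc1`. In both, a chain runs from C3 through the double bond to C5, on to C9, and through O2 to the vinyl unit C7 and C4. C4-C3 forms and O2-C9 breaks, and the reacting atoms form a ring of six atoms. C7-O2 and C9-C5 each rise to a double bond, while C4-C7 and C5-C3 each drop to a single bond.

Only one thing differs between the two drawings: the group on C3, an atom that gains a bond. In the cyanomethyl member, a methylene carbon stands between C3 and the cyano group. In the 4-nitrophenyl member, a benzene ring sits directly on C3, and it carries the nitro group at its para position.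

What would one expect from these structures alone? The forecaster reasoned that conjugation between the ring and the C3 double bond would stabilise the 4-nitrophenyl reactant. It expected that conjugation to be lost as C3 turns tetrahedral. The forecaster pictured the fragment of C3, C5 and C9 as somewhat electron-poor on the way over. It argued that a strongly withdrawing ring on C3 would make that polarisation less favourable. For the cyanomethyl member it expected only a weak inductive pull, attenuated by the methylene carbon. The forecaster concluded that the cyanomethyl member would have the lower barrier, and it guessed a size for the gap.

The setting, unless another is named: electronic energy, ωB97M-V/def2-TZVP//B3LYP-D3(BJ)/def2-SVP, the gas phase, with a barrier measured from the reactant at its lowest located minimum. The blind forecast that the cyanomethyl member would have the lower barrier holds: the barrier in electronic energy above the reactant at its lowest located minimum at ωB97M-V/def2-TZVP//B3LYP-D3(BJ)/def2-SVP in the gas phase for the cyanomethyl member, 33.3 kcal/mol, is lower than that for the 4-nitrophenyl member, 36.4 kcal/mol. On the size of the gap, the blind forecast of 2.5 kcal/mol for the gap by which the cyanomethyl member would lie below the other, both barriers taken in electronic energy above the reactant at its lowest located minimum at ωB97M-V/def2-TZVP//B3LYP-D3(BJ)/def2-SVP in the gas phase, came out 0.6 kcal/mol too small, which counts as a hit. Set side by side in the calculation, the barrier in electronic energy above the reactant at its lowest located minimum at ωB97M-V/def2-TZVP//B3LYP-D3(BJ)/def2-SVP in the gas phase of the 4-nitrophenyl member lies 3.1 kcal/mol above that of the cyanomethyl member.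

Now we look at each transition state. Bond orders are Wiberg bond orders in the IAO basis, at B3LYP-D3(BJ)/def2-SVP. We turn to C4-C3, the new bond at the carbon that carries the group. C4-C3 at the transition state of the 4-nitrophenyl member, 2.40 Å, is longer than that bond at the transition state of the cyanomethyl member, 2.36 Å. We turn then to O2-C9, the bond that breaks. O2-C9 at the transition state of the cyanomethyl member, 1.91 Å, is shorter than that bond at the transition state of the 4-nitrophenyl member, 1.97 Å.

Within each member we can set its two bonds against each other: O2-C9 is further along than C4-C3 at the transition state of the cyanomethyl member, and at the transition state of the 4-nitrophenyl member, O2-C9 is further along than C4-C3. How far has the pair come on average? The mean share of their change in bond order that the two forming and breaking bonds have made at the transition state of the cyanomethyl member, 42%, and that at the transition state of the 4-nitrophenyl member, 45%, are about the same. And how evenly do the two bonds change? The synchronicity at the transition state of the cyanomethyl member, 0.74, is larger than that at the transition state of the 4-nitrophenyl member, 0.67. On the position along the path, the transition state is central in both members.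

The step ends at an aldehyde, `C=C[C@@H](CC#N)CC=O` in one member and `C=C[C@H](CC=O)c1ccc([N+](=O)[O-])cc1` in the other. The reaction energy in electronic energy between the reactant and the product, each at its lowest located minimum at ωB97M-V/def2-TZVP//B3LYP-D3(BJ)/def2-SVP in the gas phase for the cyanomethyl member, -19.7 kcal/mol, is lower than that for the 4-nitrophenyl member, -16.0 kcal/mol.

One more pair of barriers remains for the board: the barrier in electronic energy above the reactant at its lowest located minimum at B3LYP-D3(BJ)/def2-SVP in the gas phase for the 4-nitrophenyl member, 30.7 kcal/mol, is higher than that for the cyanomethyl member, 27.8 kcal/mol.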